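`CC(C)[C:2]#[N+:7][O-:8].C[C:1](F)=[CH2:3]>>CC(C)[C:2]1=[N:7][O:8][CH2:3][C@:1]1(C)F`

`CC(C)[C:2]#[N+:7][O-:8].C[C:1](C=O)=[CH2:3]>>CC(C)[C:2]1=[N:7][O:8][CH2:3][C@@:1]1(C)C=O`

Read from left to right, both reactions drawn here are of one class: each is a 1,3-dipolar cycloaddition of a nitrile oxide to an alkene.

One thing differs between the two drawings: on C1 the fluoro member carries a fluorine atom, and the formyl member carries a formyl group in its place. The nitrile oxide is the same molecule in both: an isopropyl group on C2, a triple bond from C2 to the positively charged N7, and the negatively charged O8 on N7. The alkene of the fluoro member is a propene with fluorine on its central carbon; that of the formyl member is methacrolein. In each alkene, C1 also bears a methyl group and is double-bonded to C3, a methylene end. In both reactions two bonds form, C2-C1 and O8-C3. No bond breaks as drawn: C1-C3 drops to a single bond and C2-N7 drops to a double bond. The changed group stands directly on C1, an atom of the new C2-C1 bond. Each product is an isoxazoline, a ring of five atoms running C2, N7, O8, C3, C1, with the isopropyl group on C2 and a double bond between C2 and N7. In the product, C1 is a ring carbon holding the methyl group and the fluorine in the fluoro member, the methyl group and the formyl group in the formyl member.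

No structure is optimised anew for either level: the geometries are those of B3LYP-D3(BJ)/def2-SVP; all barriers here are electronic energies in the gas phase; two barriers that lie 1.0 kcal/mol or less apart count as too close to call; a barrier means, for both members, the height above the separated molecules.

At B3LYP-D3(BJ)/def2-SVP the calculation gives 14.2 kcal/mol for the fluoro member and 6.2 kcal/mol for the formyl member: the two lie 8.0 kcal/mol apart, and the formyl member has the lower barrier.

For the fluoro member the barrier at B3LYP-D3(BJ)/def2-TZVP is 17.4 kcal/mol, for the formyl member it is 9.4 kcal/mol; the gap is 8.0 kcal/mol, and the lower barrier is the formyl member's.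

Set against B3LYP-D3(BJ)/def2-SVP, B3LYP-D3(BJ)/def2-TZVP moves the fluoro member's barrier by +3.2 kcal/mol and the formyl member's by +3.2 kcal/mol; the gap, the formyl member's barrier less the fluoro member's, stays at -8.0 kcal/mol: no move, to the tenth.

Taking the counted pairs of the class together, 781 pairs of 884 reactions, the sizes of the moves have these medians: 2.8 kcal/mol for a barrier, 0.3 kcal/mol for a gap; for eight of ten gaps the move is 0.7 kcal/mol or less; counted over the 445 pairs whose gap is called at B3LYP-D3(BJ)/def2-SVP: the same order at B3LYP-D3(BJ)/def2-TZVP in 378, the other order in none, too close to call in 67; this pair is among those counted.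

Where a further pair of the class comes in, the gap at B3LYP-D3(BJ)/def2-SVP stands for the gap at B3LYP-D3(BJ)/def2-TZVP, give or take 0.7 kcal/mol in eight cases of ten; the barriers themselves move at least twice as far: 2.8 kcal/mol in the median against 0.3 kcal/mol; how true either level is lies outside these numbers.

This pair's own move of the gap, 0.0 kcal/mol, lies within the 0.7 kcal/mol of eight in ten; and the order stands: the lower barrier is the formyl member's at B3LYP-D3(BJ)/def2-SVP and at B3LYP-D3(BJ)/def2-TZVP.

How often such an estimate holds was counted on some computed cases of the class; for further cases it may hold less often.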